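In `C[C:9](C)=[S+:5][O-:7].c1coc([C:8]2=[CH:1]CCC2)n1>>C[C:9]1(C)[S:5][O:7][C@@:8]2(c3ncco3)CCC[C@@H:1]12` the groups at the reacting atoms can be read straight off the drawing: two methyl groups on C9, an oxazole ring on C8 and one hydrogen on C1. The step drawn here, read from left to right, is a 1,3-dipolar cycloaddition of a sulfine (a thiocarbonyl oxide) to an alkene. The sulfine `C[C:9](C)=[S+:5][O-:7]` is built on the three-atom chain C9, S5, O7. C9 is double-bonded to S5, S5 carries a formal positive charge, and O7, bonded to S5 alone, carries a formal negative charge. The alkene `[CH:1]1=[C:8](c2ncco2)CCC1` is a cyclopentene: a five-membered carbon ring with its double bond between C8 and C1 and methylene groups at the other three ring positions. The oxazole ring is attached through the carbon lying between its ring oxygen and its ring nitrogen, and C8 carries no hydrogen. The product side holds one molecule, `C[C:9]1(C)[S:5][O:7][C@@:8]2(c3ncco3)CCC[C@@H:1]12`, with no formal charges. Two new bonds join the partners: C9-C1 forms and O7-C8 forms. C9-S5 drops to a single bond and C1-C8 drops to a single bond. The atoms C9, S5, O7, C8 and C1 make up a new five-membered ring, which shares C8 and C1 with the carbon ring. In the product, C8 bears O7, the oxazole ring, C1 and a ring methylene group, and C1 bears C9, C8, a ring methylene group and its hydrogen. S5 is bonded to C9 and O7. The drawing fixes the configuration at C8 and at C1. The two levels differ in how the energy is computed, not in the structures: the geometries are those of B3LYP-D3(BJ)/def2-SVP; electronic energies in the gas phase are used throughout; reaction energies are differences between the separate, relaxed molecules of the two sides. From B3LYP/def2-SVP to B3LYP-D3(BJ)/def2-SVP this step's reaction energy goes from -23.6 kcal/mol to -35.5 kcal/mol: a shift of -11.9 kcal/mol. In this class, with 512 steps counted, the median shift is -9.6 kcal/mol, with eight of ten between -11.6 kcal/mol and -7.4 kcal/mol; not among those counted, this step lies under that span. As to a further step of the class, the estimate of the reaction energy at B3LYP-D3(BJ)/def2-SVP is the value at B3LYP/def2-SVP less 9.6 kcal/mol, allowing 2.2 kcal/mol, as far as that span reaches from the median; it is the shift's spread that the margin measures: how near either level comes to the true value is another matter. For this step the rule yields -23.6 kcal/mol less 9.6 kcal/mol, that is -33.2 kcal/mol; the calculation at B3LYP-D3(BJ)/def2-SVP has -35.5 kcal/mol, a gap of 2.3 kcal/mol, outside the margin. A basis as small as def2-SVP describes oxidised sulfur poorly. With the geometries unchanged, a better level, ωB97M-V/def2-TZVP, gives this step a reaction energy of -30.5 kcal/mol.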